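Notes on this step, for later. Reading the drawing first: `Fc1ccc([N:6]=[N+:1]=[N-:3])cc1.C/[CH:8]=[CH:4]/CC#N>>C[C@@H:8]1[N:6](c2ccc(F)cc2)[N:1]=[N:3][C@H:4]1CC#N`. On the azide, N6 carries the aryl ring with the fluorine para to it, N1 is the central nitrogen with the formal plus charge, and N3 is the terminal nitrogen with the formal minus charge and no substituent. On the alkene, C8 carries the methyl group and C4 carries the cyanomethyl arm, a methylene with the cyano group at its other end, and these two groups stand trans across the double bond. Two bonds form, N6-C8 and N3-C4: the nitrogen bearing the aryl ring pairs with the carbon bearing the methyl group, and the bare terminal nitrogen pairs with the carbon of the cyanomethyl arm. N1 takes on no new partner and stays joined to N6 and N3. The product as drawn has a five-membered ring of N6, N1, N3, C4 and C8, and the aryl ring, the methyl group and the cyanomethyl arm all stay on their atoms, outside that ring. C8 and C4 each keep one hydrogen and are drawn as stereocentres in the product. C8-C4 drops to a single bond, and N6-N1 drops to a single bond as well. N3-N1 is drawn double on both sides.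

As drawn, from left to right, this step is a 1,3-dipolar cycloaddition of an azide to an alkene.

Two conventions before any numbers. The bond orders are of Wiberg's kind, in the IAO basis and the charges are IAO charges. The setting, unless another is named: electronic energy, B3LYP-D3(BJ)/def2-SVP, the gas phase, with a barrier measured from the complex of the two partners.

Where on the path does the transition state lie? The transition state lies at 43% of the stretch of the path in which the bonds change. Now to N6-C8 and N3-C4 there: the point at 43% of the stretch of the path in which the bonds change has an electronic energy at B3LYP-D3(BJ)/def2-SVP in the gas phase of 20.0 kcal/mol above the complex of the two partners, with 2.18 Å for N6-C8 (bond order 0.30), 2.12 Å for N3-C4 (0.37).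

How high is the climb to it? The calculation has it as a 20.0 kcal/mol barrier above the complex of the two partners, in electronic energy at B3LYP-D3(BJ)/def2-SVP in the gas phase. Beside that stands a 25.0 kcal/mol barrier above the complex of the two partners, in electronic energy at ωB97M-V/def2-TZVP//B3LYP-D3(BJ)/def2-SVP in the gas phase.

Is the transition state early or late? At the transition state the two forming bonds stand, on average, at 35% of their change in bond order; under 40% counts as early and over 60% as late, so it is early; the per cent of the stretch measures something else, the place on the way. The path runs in one stage.

Next, N6-C8 and N3-C4 again: the point at 75% of the stretch of the path in which the bonds change has an electronic energy at B3LYP-D3(BJ)/def2-SVP in the gas phase of 7.1 kcal/mol above the complex of the two partners, with 1.87 Å for N6-C8 (bond order 0.68), 1.74 Å for N3-C4 (0.79). From the point at 75% of that stretch the energy has 28.1 kcal/mol yet to fall to the minimum at the product end of the path. The step as a whole comes out at a reaction energy of -21.0 kcal/mol between the minima at the two ends of the path, in electronic energy at B3LYP-D3(BJ)/def2-SVP in the gas phase.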